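What the forecaster could see was limited to the drawn structures, the bonds that change, the level, the medium and the question asked; what it could not see was any number of the calculation. The reaction as drawn is `CC(C)/[CH:3]=[S+:2]/[O-:9].CN(C)C(=O)[CH:7]=[CH2:8]>>CC(C)[C@@H:3]1[S:2][O:9][CH2:8][C@H:7]1C(=O)N(C)C`. The step drawn here, read from left to right, is a 1,3-dipolar cycloaddition of a sulfine (a thiocarbonyl oxide) to an alkene. Partner A is `CC(C)/[CH:3]=[S+:2]/[O-:9]`, which bears S2, C3 and O9, and partner B is `[CH2:8]=[CH:7]C(=O)N(C)C`, which bears C7 and C8.

In partner A, C3 carries the isopropyl group and a double bond to S2, and S2 carries O9; the formal positive charge stands on S2 and the formal negative charge on O9. In partner B, C7 carries the dimethylamide group and a double bond to C8, a methylene end. Two bonds form, C3-C7 and O9-C8. C3-S2 and C7-C8 each drop to a single bond. In the product, C3, S2, O9, C8 and C7 make up a ring of five atoms, with the isopropyl group still on C3 and the dimethylamide group still on C7.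

From these structures the forecaster reasoned that O9 would be the nucleophilic end of partner A and that C3 would be its electrophilic end. The forecaster thought that C8 would be the site of partner B most depleted of electron density by conjugation with the amide carbonyl. The forecaster reasoned that O9 would reach for C8 and that this contact would drive the approach. The forecaster expected O9-C8 to be the shorter of the two contacts at the transition state. The forecaster argued that C3-C7 would stay the longer one, because two substituted carbons would be meeting there. The forecaster judged partner A a reactive dipole and partner B a decent alkene for it, and it guessed the height of the barrier from that judgment. The forecaster assumed that the new ring would close at no great cost. From the two contact lengths the forecaster concluded that the transition state would be central.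

How high is the climb from the complex? The level is M06-2X/def2-TZVP//B3LYP-D3(BJ)/def2-SVP in the gas phase and the energies are given in electronic energy, unless something else is named; a barrier is counted from the complex of the two partners. For the step as drawn, the calculation gives a barrier in electronic energy above the complex of the two partners at M06-2X/def2-TZVP//B3LYP-D3(BJ)/def2-SVP in the gas phase that comes to 24.8 kcal/mol. The blind forecast of 16.0 kcal/mol for the barrier in electronic energy above the complex of the two partners at M06-2X/def2-TZVP//B3LYP-D3(BJ)/def2-SVP in the gas phase was 8.8 kcal/mol too low. The same path ends with a -26.9 kcal/mol reaction energy in electronic energy between the minima at the two ends of the path at M06-2X/def2-TZVP//B3LYP-D3(BJ)/def2-SVP in the gas phase. The path has a single stage.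

At the saddle point the reacting atoms form a ring of five atoms, in the exo arrangement and s-trans at the carbonyl group on C7. How far apart are the atoms of the new bonds there? For the carbon-carbon pair the optimised path has C3-C7 at 1.55 Å at the product end of the path and C3-C7 at 2.26 Å at the transition state. The forecast of 2.45 Å for C3-C7 was 0.19 Å too long. For the oxygen-carbon pair the computed structures have O9-C8 at 1.42 Å at the product end of the path and O9-C8 at 2.08 Å at the transition state. The forecast of 2.05 Å for O9-C8 was 0.03 Å too short, which counts as a hit.

Which orbitals of the two partners stand closest? Partner A has the HOMO of partner A at -6.7 eV at B3LYP-D3(BJ)/def2-SVP and the LUMO of partner A at -1.9 eV at B3LYP-D3(BJ)/def2-SVP. Partner B has the HOMO of partner B at -6.6 eV at B3LYP-D3(BJ)/def2-SVP and the LUMO of partner B at -0.8 eV at B3LYP-D3(BJ)/def2-SVP. The gap from the HOMO of partner A to the LUMO of partner B at B3LYP-D3(BJ)/def2-SVP, 5.8 eV, is larger than the gap from the HOMO of partner B to the LUMO of partner A at B3LYP-D3(BJ)/def2-SVP, 4.7 eV.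

The electron distribution comes next, and for it the bond orders are of Wiberg's kind, in the IAO basis and the charges are IAO charges, at B3LYP-D3(BJ)/def2-SVP. The bonds already present in the partners show a C3-S2 bond order of 1.33 at the transition state, a C7-C8 bond order of 1.49 and an S2-O9 bond order of 1.11.

Which atoms change their charge on the way to the saddle point? The four reacting atoms can be taken one by one, from the reactant end to the transition state. The carbon of partner A starts from a charge of -0.34 e on C3 at the reactant end of the path and arrives at a charge of -0.24 e on C3 at the transition state. The oxygen starts from a charge of -0.81 e on O9 at the reactant end of the path and arrives at a charge of -0.69 e on O9 at the transition state. In partner B the inner alkene carbon starts from a charge of -0.17 e on C7 at the reactant end of the path and arrives at a charge of -0.22 e on C7 at the transition state. The methylene end starts from a charge of -0.27 e on C8 at the reactant end of the path and arrives at a charge of -0.17 e on C8 at the transition state.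

How far have the two new bonds come at the saddle point? The bond order of C3-C7 at the transition state, 0.35, and that of O9-C8, 0.36, are about the same. C3-C7 stands at 36% of its change in bond order at the transition state, and O9-C8 stands at 38% of its change in bond order. On average the two forming bonds stand at 37% of their change in bond order. At the transition state, O9-C8 and C3-C7 are about equally far along, and the calculation adds a synchronicity of 0.97 at the transition state. The blind forecast that the transition state would be central does not hold: the transition state is early.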